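Let us take this one slowly, and let us begin with nothing but the drawing. The starting molecule is `C/[C:1](O)=[C:4](\N)[C:7](N)=[O:2]`. Look at what sits on the reacting atoms. C1 carries a methyl group and a hydroxyl group, and it is drawn with a double bond to C4. C4 carries an amino group and is joined by a single bond to C7. C7 is the carbon of an amide: it holds a second amino group and is drawn with a double bond to O2. So you have a chain of four atoms, C1, C4, C7 and O2, with two double bonds and a single bond between them.

Now look at the product, `C[C@@:1]1(O)[O:2][C:7](N)=[C:4]1N`. What is new? O2 is bonded to C1, so a ring of four atoms closes, made of just those four labelled atoms. C1-O2 forms. C4-C1 drops to a single bond. C7-C4 rises to a double bond. C7-O2 drops to a single bond. C1 keeps its methyl and hydroxyl groups and now holds two oxygen atoms. In the transition state the reacting atoms form a ring of four atoms as well.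

That leaves the open questions. How high is the barrier? Where on the path does the transition state lie? How long is the new bond at the two ends of the stretch in which the bonds change?

Two conventions are needed for the walk along the path. For the energies, energies are given in electronic energy at B3LYP-D3(BJ)/def2-SVP in the gas phase, unless something else is named, and a barrier is counted from the minimum at the reactant end of the path. For the bonding, the bond orders are of Wiberg's kind, in the IAO basis.

Start at the reactant end of that stretch and keep your eye on the gap between O2 and C1. The calculation finds that at 6% of the stretch of the path in which the bonds change the electronic energy at B3LYP-D3(BJ)/def2-SVP in the gas phase is 54.8 kcal/mol above the minimum at the reactant end of the path, with C1-O2 at 2.34 Å (bond order 0.09).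

Where is the top? According to the calculation, the transition state comes at 39% of the stretch of the path in which the bonds change. By the same calculation, judged by how far the bond changes have come, the transition state is early. And how high is it? The calculation gives a barrier of 58.9 kcal/mol in electronic energy above the minimum at the reactant end of the path at B3LYP-D3(BJ)/def2-SVP in the gas phase. With the energy taken again on the same geometries, it gives a barrier of 54.9 kcal/mol in electronic energy above the minimum at the reactant end of the path at ωB97M-V/def2-TZVP//B3LYP-D3(BJ)/def2-SVP in the gas phase.

Does the path pause anywhere on the way across? By the calculation, the path has a single stage.

Now go on past the top and ask how far the ring closure has come. The calculation places the midpoint of the new bond for you: C1-O2 reaches half of its change at 50% of the stretch of the path in which the bonds change.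

Last, go to the product end of the stretch and look once again at the distance between O2 and C1 and at the energy there. The calculation shows that at 99% of the stretch of the path in which the bonds change the electronic energy at B3LYP-D3(BJ)/def2-SVP in the gas phase is 52.1 kcal/mol above the minimum at the reactant end of the path, with C1-O2 at 1.59 Å (bond order 0.74).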